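`O=[C:7]=[CH:5]Cl.CO[C:6](C)=[C:2]=O`

Which bonds between C5, C7, C2 and C6 have to be made, and which have to give up a double bond, in `O=[C:7]=[CH:5]Cl.CO[C:6](C)=[C:2]=O>>CO[C@@:6]1(C)[C:7](=O)[C@H:5](Cl)[C:2]1=O`?

The step drawn here, read from left to right, is a [2+2] cycloaddition of two ketenes to a cyclobutane-1,3-dione.

C5-C2 and C7-C6 are the two bonds to be made, and each joins a carbon of one molecule to a carbon of the other. No bond has to break outright. C5-C7 drops to a single bond, and C6-C2 drops to a single bond.

What is `O=[C:7]=[CH:5]Cl`? It is chloroketene, a chain of oxygen, C7 and C5 held by two double bonds. C7 is the central carbon and bears nothing beyond its oxygen and C5. C5 is the end carbon and bears the chlorine and one hydrogen.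

What is `CO[C:6](C)=[C:2]=O`? It is methoxy(methyl)ketene, built on the same chain of oxygen, C2 and C6. Here C2 is the central carbon, and it bears nothing beyond its oxygen and C6. C6 is the end carbon; it bears a methoxy group through oxygen and a methyl group through carbon, and it has no hydrogen.

Which kind of carbon meets which? C5, the end carbon of chloroketene, meets C2, the central carbon of its partner. C7, the central carbon of chloroketene, meets C6, the end carbon of its partner.

What is new in `CO[C@:6]1(C)[C:2](=O)[C@@H:5](Cl)[C:7]1=O`? A four-membered carbon ring runs through C5, C7, C6 and C2. C7 and C2 are now ketone carbons opposite each other in that ring, while C5 keeps its chlorine and hydrogen and C6 keeps its methoxy and methyl groups.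

Geometries from B3LYP-D3(BJ)/def2-SVP; on them electronic energies in the gas phase, barriers from the separated molecules. From M06-2X/def2-TZVP to ωB97M-V/def2-TZVP this step's barrier goes from 10.3 kcal/mol to 10.4 kcal/mol: by +0.1 kcal/mol. Over 99 steps of the class, computed alike, that change has a median of -0.4 kcal/mol; its middle eight tenths run from -1.3 kcal/mol to +0.2 kcal/mol: this step lies inside that span. A small median move, -0.4 kcal/mol: on a next step of this class computed alike allow for 0.9 kcal/mol around the barrier at M06-2X/def2-TZVP with the median added: so near the sum came to the barrier at ωB97M-V/def2-TZVP in eight of ten or more of these steps. For this step the sum is 9.9 kcal/mol and the barrier at ωB97M-V/def2-TZVP 10.4 kcal/mol: 0.5 kcal/mol apart, within the allowance.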